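`C[C:3](C)=[O+:6][O-:7].[OH2:1]>>C[C:3](C)([O:6][OH:7])[OH:1]`

`C1CC1C[C:3](CC1CC1)=[O+:6][O-:7].[OH2:1]>>C1CC1C[C:3](CC1CC1)([O:6][OH:7])[OH:1]`

Taken from left to right as drawn, the one reaction is an addition of the O-H bond of a single water or alcohol molecule across a carbonyl oxide, computed in the gas phase and so is the other.

Same in both reactions: the left-hand side is a carbonyl oxide holding C3, O6 and O7, plus one water molecule holding O1 and H1. On that side C3 carries a double bond to O6, O6 bears the positive formal charge and O7 the negative one. The right-hand side is a single neutral molecule. The bond changes read alike for both members. C3-O1 forms, giving C3 a hydroxyl group. O7-H1 forms, which ends the oxygen chain on C3 as a hydroperoxy group. O1-H1 breaks. C3-O6 drops to a single bond. The formal charges on O6 and O7 are gone. The change from one member to the other lies in the two groups on C3. In the hydrogen member these are two methyl groups. In the cyclopropyl member each of those two carbons carries a cyclopropyl group in place of one hydrogen. Each cyclopropyl group is a three-membered ring. The carbons bonded to C3 stand next to an atom whose bonds change; the rings sit further off, one carbon away from C3, on both sides of each reaction.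

The reaction energies compared are electronic ones, from the single level B3LYP-D3(BJ)/def2-SVP; a difference of 1.0 kcal/mol or less is too close to call; above that, the lower reaction energy is the more negative or less positive one; one definition serves both members: right-hand side less left-hand side, taken between the separate, relaxed molecules of the two sides; structures are not part of the comparison: reactants and products are the gas-phase ones in both media.

In the gas phase, -44.1 kcal/mol is computed as the reaction energy of the hydrogen member, -46.5 kcal/mol as that of the cyclopropyl member, so that the cyclopropyl member lies 2.4 kcal/mol lower.

The hydrogen member's reaction energy in a conductor-like polarizable continuum model of acetonitrile amounts to -36.5 kcal/mol, the cyclopropyl member's to -38.3 kcal/mol: a difference of 1.8 kcal/mol, and the cyclopropyl member lies lower.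

On paper, the cyclopropyl member's reaction forwards and the hydrogen member's backwards add up to an exchange, whose energy is the cyclopropyl member's reaction energy less the hydrogen member's.

As the medium changes, the hydrogen member's reaction energy shifts by +7.6 kcal/mol, the cyclopropyl member's by +8.2 kcal/mol; the difference was -2.4 kcal/mol and becomes -1.8 kcal/mol: a change of 0.6 kcal/mol.

In this class, where 132 pairs of 95 reactions are counted, by size, reaction energies shift by 6.8 kcal/mol in the median and differences change by 0.6 kcal/mol; eight in ten differences change by no more than 1.6 kcal/mol; a lower member can be named in the gas phase in 87 pairs: in the conductor-like model of acetonitrile the same member is lower in 79, the other in none, and the call is too close in 8; this pair was itself counted.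

Looking ahead to the next pair of this class, carry the difference in the gas phase over unchanged; eight times out of ten the difference in the conductor-like model of acetonitrile lies within 1.6 kcal/mol of that; the ranking is kept in 79 of 87 ranked pairs; for a single reaction energy the median shift is 6.8 kcal/mol, two times the difference's 0.6 kcal/mol or more; the counts compare one setting with the other and give no verdict on the continuum model.

In this pair the difference changes by 0.6 kcal/mol, within the rule's 1.6 kcal/mol; the cyclopropyl member stays the lower member, in the gas phase and in the conductor-like model of acetonitrile.

How often such an estimate holds was counted on some computed cases of the class; for further cases it may hold less often.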